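In `[CH2:5]=[O+:8][O-:1].CC(=O)O[C:9]1=[CH:4]CCC1>>CC(=O)O[C@:9]12CCC[C@H:4]1[CH2:5][O:8][O:1]2`, the bonds C5-C4 and O1-C9 have to be made; C5-O8 drops to a single bond, and C4-C9 drops to a single bond. As drawn, from left to right, this step is a 1,3-dipolar cycloaddition of a carbonyl oxide to an alkene. The group on the reacting carbon of the ring sits under the dipole's middle atom, and the ring that holds the reacting double bond points away from that atom. In the dipole, C5 is a methylene carbon with two hydrogens, doubly bonded to O8; O8 carries the positive formal charge and is singly bonded to the terminal O1, which carries the negative formal charge. The alkene partner is a cyclopentene with an acetoxy group on one alkene carbon. Of its two alkene carbons, C9 bears the acetate oxygen and a ring methylene, and C4 bears one hydrogen and the other ring methylene. The product is a neutral bicycle of two five-membered rings that share one bond: a carbocycle and a peroxide ring. Around the peroxide ring the atoms run C9, C4, C5, O8, O1 and back to C9. C9 now has four neighbours: O1, the acetate oxygen, C4 and a ring methylene. C4 bears one hydrogen, with C5, C9 and a ring methylene as neighbours, and C5 is a methylene between C4 and O8. The product is drawn with a defined configuration at C9 and at C4. Each reaction energy is taken between the separate, relaxed molecules of the two sides; electronic energies in the gas phase are used throughout; only the level of the energy changes: the geometries are those of B3LYP-D3(BJ)/def2-SVP. The reaction energy of this step is -75.1 kcal/mol at B3LYP-D3(BJ)/def2-SVP, -80.1 kcal/mol at ωB97M-V/def2-TZVP, a shift of -5.0 kcal/mol. In this class, with 241 steps counted, the same change of level shifts the reaction energy by -4.2 kcal/mol in the median, by -5.1 kcal/mol to -3.0 kcal/mol in eight of ten; this step is not among those counted; it lies inside that span. For a further step of this class, its reaction energy at B3LYP-D3(BJ)/def2-SVP less 4.2 kcal/mol stands for the one at ωB97M-V/def2-TZVP, with a margin of 1.2 kcal/mol (how far the span above reaches from its median); such a margin covers the move from one level to the other and says nothing of the error left at the second. For this step the rule yields -75.1 kcal/mol less 4.2 kcal/mol, that is -79.3 kcal/mol, against -80.1 kcal/mol at ωB97M-V/def2-TZVP; the difference, 0.8 kcal/mol, is inside the margin.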